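`CC[C:1]#[N+:5][CH-:2]/[C:3](C)=[N:8]/c1ccc(F)cc1`

You have an ethyl group on C1, a methyl group on C3 and a para-fluorophenyl group on N8 in this drawing: `CC[C:1]#[N+:5][CH-:2]/[C:3](C)=[N:8]/c1ccc(F)cc1>>CC[c:1]1[n:5][cH:2][c:3](C)[n:8]1-c1ccc(F)cc1`. The step drawn here, read from left to right, is a ring closure of a C-imidoyl nitrile ylide to an imidazole. What does the left-hand molecule look like? A chain of five atoms runs C1, N5, C2, C3, N8. C1 is joined to N5 by a triple bond, and N5 carries a formal positive charge. C2 bears one hydrogen and a formal negative charge, and it stands between N5 and C3. C3 is joined to N8 by a double bond. The two charges cancel, and the molecule as a whole is neutral. Where are the two ends of the chain? They are C1 and N8, and on the left they have no bond between them. Which bonds must change? C1-N8 forms. Write the right-hand side with localised bonds, and C1-N5 drops to a double bond, C2-C3 rises to a double bond, and C3-N8 drops to a single bond. And what is new on the right? A five-membered ring now stands there, closed by C1-N8, and it carries no formal charges. C1 now bears the ethyl group, N5 and N8, and N8 bears the aryl group, C1 and C3. The class here is one where one molecule passes through the saddle point; the barriers stand above the reactant at its lowest located minimum, and B3LYP-D3(BJ)/def2-SVP supplied energies, geometries and harmonic frequencies, for an ideal gas at 298.15 K and 1 atm. A Gibbs free energy of activation adds to the electronic barrier the changes in zero-point energy, thermal enthalpy and, times minus the temperature, entropy. On this step a correction of +1.0 kcal/mol links the electronic barrier, 1.1 kcal/mol, to the barrier in free energy, 2.1 kcal/mol. A lone molecule gives up neither its translation nor much of its rotation on the way up, so the entropy term stays small: +1.7 kcal/mol. Counted over 77 of the class's steps, the correction has a median of +0.6 kcal/mol; the middle four fifths reach from +0.1 kcal/mol to +1.2 kcal/mol; the step told here lies inside that range. On a further step of the class add 0.6 kcal/mol to the electronic barrier and keep a margin of 0.6 kcal/mol: that held in at least four of five counted steps. 1.1 kcal/mol plus 0.6 kcal/mol makes 1.7 kcal/mol; computed: 2.1 kcal/mol; the gap, 0.4 kcal/mol, lies inside the margin.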